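The step as drawn is `c1[nH]c2ccc(cc2c1/[CH:3]=[CH:1]/C(c1nccnc1)=O)OC.[cH:5]1[cH:4][cH:8]o[cH:7]1>>c1(nccnc1)C([C@H:1]1[C@H:7]2O[C@H:8]([CH:4]=[CH:5]2)[C@@H:3]1c1c[nH]c2c1cc(OC)cc2)=O`. On the alkene of the substrate, C1 carries a carbonyl group, and the carbonyl carbon is bonded to a pyrazine ring. C3, at the other alkene carbon, carries an indole ring with a methoxy group on its six-membered ring. C1 and C3 each bear one hydrogen. In the furan, C7 and C8 are the two carbons bonded to the ring oxygen, and C4 and C5 lie between them, with C8 bonded to C4 and C7 bonded to C5.

Which bonds have to change? C3-C8 forms, and so does C1-C7. C3-C1 becomes a single bond. C8-C4 and C5-C7 each drop to a single bond, and C4-C5 turns into a double bond. The product has a six-membered carbon ring with an oxygen bridge across it.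

In kind, the step is a Diels-Alder reaction. A neural network potential named OrbMol v2 gave energies and coordinates. The potential approximates ωB97M-V with def2-TZVPD. Energies and geometries both carry a correction from a small network taught on related steps at the potential's target DFT level.

The groups on the alkene differ at its two carbons, and the furan is the same at both of its oxygen-bound carbons. Do the two new bonds then stand at one length at the transition state? C3-C8 in the transition state, 2.01 Å, is shorter than C1-C7, 2.20 Å. In the product the calculation returns C3-C8 measuring 1.57 Å at the end of the path and C1-C7 at 1.57 Å at the path's end.

What do the electrons do in these two contacts? Here bond orders (Wiberg) and charges stem from GFN2-xTB. The saddle point shows a C3-C8 bond order of 0.42 in the transition structure and a C1-C7 bond order of 0.29.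

What has become of the bonds that were double in the reactants? The alkene of the substrate comes out with a C3-C1 bond order of 1.35 at the saddle point. Within the furan ring the computed structure shows a C8-C4 bond order of 1.27, a C4-C5 bond order of 1.56 and a C5-C7 bond order of 1.31.

Which partner gives electrons to the other? The furan has given up electron density at the saddle point, and the substrate has taken up electron density at the transition state.

How large is the barrier? In what comes next, barriers are counted from the partners' complex, as gas-phase electronic energy. The computation returns a 26.9 kcal/mol barrier. A single conformer and arrangement of the partners was followed, and a lower one may exist.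

And where does the step finish in energy? The two partners and the bridged product differ by an energy of reaction of -1.7 kcal/mol, from one end of the path to the other. The carbonyl group on the alkene lies away from the diene (exo), and the other approach is not told here.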